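I begin with the bonds, and I write the step down as drawn: `O[C@](c1cc(ccc1)F)(CCN(C)C)[C@H](c1cc2c(nc1OC)ccc(C#N)c2)c1co[cH:3][cH:4]1.F[C:5](F)F>>c1c(cc(cc1)F)[C@]([C@@H](C1=CO[CH:3][C@H:4]1[C:5](F)(F)F)c1c(OC)nc2ccc(C#N)cc2c1)(CCN(C)C)O`. C4-C5 forms. Nothing breaks. C4-C3 drops to a single bond. The change drawn is an addition of a small carbon radical to a carbon of a five-membered aromatic ring.

Now the neighbours. C5 carries three fluorines. The ring has five members. C4 carries one hydrogen and is bonded to C3 and to the ring carbon that holds the side chain. C3 carries one hydrogen and is bonded to the ring oxygen. In the product, C4 bears the trifluoromethyl group and C3 is the radical centre, next to that oxygen.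

I have three questions. How close are C4 and C5 at the saddle? How far has the ring bond C4-C3 stretched there? How large is the barrier?

I need a reference for the ring bond. The substrate shows C4-C3 of length 1.35 Å at the reactant end.

Now the saddle structure. The calculation yields C4-C5 measuring 2.16 Å in the transition state, beside a C4-C3 distance of 1.38 Å at the transition state.

I compare that with the other side. The same two atom pairs show a C4-C5 distance of 1.53 Å at the product end, beside C4-C3 measuring 1.49 Å at the path's product end.

Now the energies: gas-phase electronic energy is meant, counted from the separated molecules. OrbMol v2 (a neural network potential) supplied both geometries and energies.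

The climb is what I asked about, and the computation yields a barrier that comes to 3.1 kcal/mol. A single starting conformer underlies the barrier.

Where does the step finish? For the whole step I write down a reaction energy of -21.6 kcal/mol between the separated, relaxed molecules of both sides. The potential imitates ωB97M-V in def2-TZVPD. The energy of the separated reactants was raised by four tenths of a kcal/mol, a shift fitted to DFT on related steps.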